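Student: In `CC(=O)[CH:2]=[N+:3]=[N-:5].COC[CH:8]=[S:4]>>COC[C@@H:8]1[N:5]=[N:3][C@H:2](C(C)=O)[S:4]1`, which bonds have to be made, and which have to give way?

Tutor: Two bonds have to be made, C2-S4 and N5-C8, and C2-N3 and S4-C8 each drops to a single bond. As drawn, from left to right, this step is a 1,3-dipolar cycloaddition of a diazo compound to a thiocarbonyl group. Take the two molecules in turn. On the left, C2 carries one hydrogen and an acetyl group and is double-bonded to N3, which carries the formal positive charge; N5, at the end of the chain, carries the formal negative charge. On the right stands a thioaldehyde: C8 is double-bonded to S4 and carries one hydrogen and a methoxymethyl group. The product has a new ring of five atoms, which runs through C2, N3, N5, C8 and S4. C2 now bears S4 and N3 beside its hydrogen and acetyl group, and C8 bears S4 and N5 beside its hydrogen and methoxymethyl group. N3 and N5 bear no formal charge and are joined by a double bond. C2 and C8 are drawn as stereocentres. Harmonic frequencies, geometries and energies all come from B3LYP-D3(BJ)/def2-SVP, gas phase; both barriers are heights above the separated molecules; throughout this class two molecules meet at the saddle point. No vibration is ever at rest; what all of them keep at absolute zero is the zero-point energy, and its change enters the barrier. This step's correction, +1.4 kcal/mol, is the barrier with zero-point energy, 4.7 kcal/mol, less the electronic barrier, 3.3 kcal/mol. Four in five corrections among 47 counted steps of this class fall between +1.0 kcal/mol and +1.9 kcal/mol; the median is +1.4 kcal/mol; the step told here lies inside that range. For a further step of the class: its electronic barrier plus 1.4 kcal/mol, margin 0.5 kcal/mol: enough in at least four of five counted steps. On this step the rule predicts 4.7 kcal/mol, the calculation finds 4.7 kcal/mol, 0.0 kcal/mol away, inside the margin.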